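Which bonds have to be made, and which broken, atom by atom, to turn the two molecules of `C=CC[N:1]=[N+:2]=[N-:8].c1coc([C:3]#[CH:7])n1>>C=CC[n:1]1[n:2][n:8][c:3](-c2ncco2)[cH:7]1` into the one on the right?

The step drawn here, read from left to right, is a 1,3-dipolar cycloaddition of an azide to an alkyne.

Two bonds have to be made: N1-C7 and N8-C3. No pair of atoms bonded on the left is parted on the right. Each new bond joins an end nitrogen of the azide to a carbon of the alkyne, and N2 takes part in neither.

Now the molecules themselves. The azide `C=CC[N:1]=[N+:2]=[N-:8]` is a chain of three nitrogens, N1, N2 and N8, with an allyl group on N1. Both N1-N2 and N2-N8 are drawn double, N2 bears the positive formal charge and N8 the negative one. The other partner, `[CH:7]#[C:3]c1ncco1`, is a terminal alkyne with a triple bond drawn between C3 and C7. C3 carries an oxazole ring and C7 carries a hydrogen.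

On the right stands one molecule, `C=CC[n:1]1[cH:7][c:3](-c2ncco2)[n:8][n:2]1`, with a new ring of five atoms: N1, N2, N8, C3 and C7. It is a triazole and carries no formal charges. The connections C7-C3, N1-N2 and N2-N8 remain as ring bonds, and the triple and double bonds drawn on the left have no counterpart there. In this ring, the allyl group on N1 and the oxazole ring on C3 stand with C7 between them.

The geometries, the harmonic frequencies and the energies all come from one level, B3LYP-D3(BJ)/def2-SVP in the gas phase; throughout this class two molecules become one; both reaction energies are taken between the separate, relaxed molecules of the two sides, the reactant side's energy being taken off the product side's.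

The electronic reaction energy of this step, -78.3 kcal/mol, becomes -73.4 kcal/mol with zero-point energy: the correction amounts to +4.9 kcal/mol.

The correction is a change in zero-point energy, the energy that every vibration keeps even at absolute zero: one molecule made from two has more vibrations than the two had together.

Leaving the class aside and counting all 22,029 computed steps in which two molecules become one, none larger than 28 non-hydrogen atoms, the corrections have their median at +4.5 kcal/mol; +3.4 kcal/mol to +5.6 kcal/mol holds four in five; without a class to go by, the estimate is the electronic reaction energy plus 4.5 kcal/mol, give or take 1.1 kcal/mol. That count is mostly of cycloadditions, though, and a whole class of any kind can lie outside its margin.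

Set apart as this class, 427 counted steps show a median correction of +4.9 kcal/mol, with +4.3 kcal/mol to +5.3 kcal/mol for four in five; this step's own correction lies inside that range.

For a further step of the class: add 4.9 kcal/mol to its electronic reaction energy to obtain the one with zero-point energy; margin 0.6 kcal/mol, as far as that range reaches from the median; neither margin says how accurate a reaction energy is at this level: each measures the spread of the correction.

Worked on this step, the rule by the count of molecules gives -73.8 kcal/mol; computed: -73.4 kcal/mol; 0.4 kcal/mol apart, inside the count's margin of 1.1 kcal/mol.

With the class's median, -78.3 kcal/mol plus 4.9 kcal/mol, the estimate for this step, -73.4 kcal/mol, meets the computed value to the tenth; on this step the class's rule is the closer of the two.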